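`FC(C1=NN[C@@](C1)(C)C(N(c1[c:7]cc(C#N)c(C(F)(F)F)c1CC)C[CH:1]=[CH2:8])=O)(F)F`

What does it cost to join C7 to C1 in this molecule, and how close do those two carbons stand at the transition state? Here is the step as drawn: `FC(C1=NN[C@@](C1)(C)C(N(c1[c:7]cc(C#N)c(C(F)(F)F)c1CC)C[CH:1]=[CH2:8])=O)(F)F>>FC(F)(C1C[C@](NN=1)(C)C(=O)N1c2[c:7](cc(C#N)c(c2CC)C(F)(F)F)[C@@H:1](C1)[CH2:8])F`. The drawing shows a five-membered ring closure by an aryl radical on an allyl group.

Read the reactant with me. C7 is a carbon of the benzene ring that carries no hydrogen and holds the unpaired electron. Next to it sits the ring carbon bearing the nitrogen. That nitrogen carries two groups: the allyl group, whose double bond joins C1 to the terminal carbon C8, and a carbonyl group tied to a second ring, one with two nitrogens in it. Elsewhere on the benzene ring you find ethyl, trifluoromethyl and cyano groups, none of them on a reacting atom.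

Which bonds change? One bond forms, C1-C7. Nothing breaks. C8-C1 drops to a single bond, and in the product C8 is a methylene carbon bearing the unpaired electron.

So what do you ask of the transition state? How far apart are C1 and C7 there, and how much has the double bond stretched? The new bond shows C1-C7 at 2.25 Å in the transition state and a C1-C7 distance of 1.52 Å at the product end of the path. The other bond spans a C8-C1 distance of 1.32 Å at the path's start, a C8-C1 distance of 1.35 Å at the saddle and a C8-C1 distance of 1.48 Å at the end of the path.

Now the energy: the scale is gas-phase electronic energy, from the path's first minimum. OrbMol v2 (a neural network potential) produced both energies and geometries.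

How high is the climb? The calculation returns a barrier that comes to 6.0 kcal/mol. And the overall balance of the step? It comes out as a reaction energy of -28.6 kcal/mol between the two end minima. The barrier is that of a single initial conformer. The potential imitates ωB97M-V with def2-TZVPD.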